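The case under discussion starts from a drawing in which every group around the reacting atoms can be read directly: `[CH:1]#[N+:9][NH-:4].C[C:2](C)=[CH:3]C=O>>C[C:2]1(C)[CH:1]=[N:9][NH:4][C@H:3]1C=O`. In one partner, `[CH:1]#[N+:9][NH-:4]`, C1 carries one hydrogen and stands in a triple bond to N9, which is drawn with a formal positive charge. N9 has a single bond to N4, which carries one hydrogen and a formal negative charge. That chain of three heavy atoms has no other substituent. In the other partner, `C[C:2](C)=[CH:3]C=O`, C2 and C3 share a double bond. C2 bears two methyl groups and no hydrogen. C3 bears one hydrogen and the formyl group, so the aldehyde carbon is attached directly to C3. The two ends of the double bond differ in what they carry, and the two ends of the chain differ in their element: C1 is a carbon, N4 a nitrogen.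

Which end meets which is settled by the product as drawn, `C[C:2]1(C)[CH:1]=[N:9][NH:4][C@H:3]1C=O`. It contains a five-membered ring running through C2, C1, N9, N4 and C3. C1 joins the carbon with the two methyl groups, and N4 joins the carbon with the formyl group. Two bonds form in this one step, C1-C2 and N4-C3, and none breaks. C2 now has four carbon neighbours: its two methyl groups, C1 and C3. C3 is a stereocentre and carries its hydrogen and the formyl group, which stays outside the ring. C1 keeps its hydrogen and has a double bond to N9, N4 keeps its hydrogen, and the product carries no formal charge. At the saddle point the reacting atoms form a ring of five atoms, and the carbonyl of the formyl group is s-cis to the reacting C2-C3 double bond.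

Each number in a solvent rests on single points at the gas-phase geometries, in electronic energy at B3LYP-D3(BJ)/def2-SVP, and is set against the gas phase; the barrier is counted from the complex of the two partners; up to 0.5 kcal/mol counts as about the same. In the calculation this step has a barrier of 11.2 kcal/mol in the gas phase. Acetonitrile lowers the barrier by 1.4 kcal/mol in the conductor-like model and lowers it by 1.4 kcal/mol in SMD. Toluene lowers the barrier by 0.7 kcal/mol in the conductor-like model and lowers it by 0.5 kcal/mol in SMD: the second counts as about the same as in the gas phase. Acetonitrile leaves the barrier 0.7 kcal/mol below where toluene leaves it, both in the conductor-like model. Charges are IAO charges. The labelled atoms are C1, N9 and N4 of the chain and C2 and C3 of the double bond; at them C1-C2 and N4-C3 form, C2-C3 drops to a single bond, and C1-N9 goes from the triple bond drawn in the reactant to the double bond drawn in the product. The labelled atoms bear 0.35 e less charge, whatever its sign, at the transition state than at the reactant end of the path. In every 100 steps computed alike whose labelled atoms bear over 0.10 e less charge, signs aside, at the transition state, acetonitrile in the conductor-like model lowers the barrier in 31, raises it in 33 and leaves it about the same in 36: this step belongs to the 31 with the lower barrier; in SMD acetonitrile lowers this step's barrier.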